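The starting molecule `CC(=O)OC[C:6]1=[C:5](C)[CH2:3][N:9]=[N:2][CH2:1]1` is a six-membered ring. Two of its ring atoms, N2 and N9, are joined by a double bond, and each nitrogen is bonded to a ring methylene carbon: N2 to C1, N9 to C3. The other two ring atoms, C5 and C6, carry the ring's carbon-carbon double bond, with C5 bonded to C3 and C6 bonded to C1. C5 bears a methyl group. C6 bears a methylene group that leads to the oxygen of the ester group. The two sides of the ring therefore differ: the methyl group stands next to C3, the ester-bearing arm next to C1.

The reaction as drawn is `CC(=O)OC[C:6]1=[C:5](C)[CH2:3][N:9]=[N:2][CH2:1]1>>CC(=O)OC[C:6]([C:5](C)=[CH2:3])=[CH2:1].[N:9]#[N:2]`. As drawn, from left to right, this step is a retro-Diels-Alder loss of dinitrogen from a 3,6-dihydropyridazine to a diene.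

The drawn structures name the bonds involved. C3-N9 breaks and C1-N2 breaks, and these are the only two bonds that are lost outright. The two nitrogens leave as a molecule of their own, and N2-N9 becomes a triple bond. The four carbons C3, C5, C6 and C1 stay linked as an unbroken chain, in which C3-C5 rises to a double bond, C6-C1 rises to a double bond and C5-C6 drops to a single bond. The methyl group and the ester group appear unchanged on both sides of the arrow, and no formal charge appears anywhere.

What the drawing leaves open can be put as questions. Where on the path does the transition state lie? How high is it? With different groups next to C1 and C3, do C3-N9 and C1-N2 break together or one after the other?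

Two conventions apply from here on: barriers are counted from the minimum at the reactant end of the path; unless something else is named they are given in electronic energy, in the gas phase, at B3LYP-D3(BJ)/def2-SVP, and bond orders are Wiberg bond orders in the IAO basis and charges are IAO charges.

The atoms to watch are those of the two carbon-nitrogen bonds of the ring: at 24% of the stretch of the path in which the bonds change the electronic energy at B3LYP-D3(BJ)/def2-SVP in the gas phase is 10.2 kcal/mol above the minimum at the reactant end of the path, with C3-N9 at 1.83 Å (bond order 0.62), C1-N2 at 1.75 Å (0.67). Where, then, is the transition state? The transition state lies at 28% of the stretch of the path in which the bonds change, and judged by how far the bond changes have come, the transition state is early. For its height, the calculation finds a 10.5 kcal/mol barrier in electronic energy above the minimum at the reactant end of the path at B3LYP-D3(BJ)/def2-SVP in the gas phase. Beside it stands a 13.8 kcal/mol barrier in electronic energy above the minimum at the reactant end of the path at ωB97M-V/def2-TZVP//B3LYP-D3(BJ)/def2-SVP in the gas phase. The path has a single stage.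

Do the two carbon-nitrogen bonds keep pace with each other? C3-N9 is half changed at 34% of the stretch of the path in which the bonds change, and C1-N2 is half changed at 37% of that stretch.

The same two carbon-nitrogen distances come next: at 77% of the stretch of the path in which the bonds change the electronic energy at B3LYP-D3(BJ)/def2-SVP in the gas phase is 12.4 kcal/mol below the minimum at the reactant end of the path, with C3-N9 at 2.34 Å (bond order 0.10), C1-N2 at 2.29 Å (0.11). The point at 77% of that stretch is not the path's end: its energy stands 18.9 kcal/mol above the minimum at the product end of the path. The step as a whole has a -31.3 kcal/mol reaction energy in electronic energy between the minima at the two ends of the path at B3LYP-D3(BJ)/def2-SVP in the gas phase. B3LYP-D3(BJ)/def2-SVP puts this step's reaction energy too high: on the same geometries ωB97M-V/def2-TZVP gives -36.3 kcal/mol.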